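`CC(=O)N[CH:2]1[O:5][NH:1]1`

C2-O5 breaks. That is the one bond I have to cut, and no new bond forms in return. Let me look at what I start from: `CC(=O)N[CH:2]1[O:5][NH:1]1`. C2, O5 and N1 make a three-membered ring. C2 also carries a hydrogen and the nitrogen of the acetamide group. N1 carries a hydrogen and is bonded to both C2 and O5.

I cut C2-O5 and the ring is open. O5 stays on N1 and now has only that one neighbour, so it is drawn with a negative formal charge. C2 keeps N1 and keeps the amide nitrogen. In the product `CC(=O)/[NH+]=[CH:2]/[NH:1][O-:5]` the double bond is drawn from C2 to the amide nitrogen, which bears the positive formal charge. One plus, one minus, the molecule stays neutral. No atom leaves, no hydrogen moves. It is an isomerisation in a single step.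

Now the energies. A convention before anything else: unless something else is named, an energy here is an electronic energy at B3LYP-D3(BJ)/def2-SVP in the gas phase, and a barrier is counted from the minimum at the reactant end of the path. The saddle point and the two minima next to it were optimised at B3LYP-D3(BJ)/def2-SVP. The other two levels are single points on those structures.

What do I want to know? How high is the barrier to opening the ring? What does each level make of it? And where does the open form lie against the ring?

Barriers to begin with. For the ring opening, with the saddle point and the minima on both sides kept as optimised at B3LYP-D3(BJ)/def2-SVP, the barrier in electronic energy above the minimum at the reactant end of the path in the gas phase comes to 37.7 kcal/mol at B3LYP-D3(BJ)/def2-SVP, 42.8 kcal/mol at M06-2X/def2-TZVP and 39.9 kcal/mol at ωB97M-V/def2-TZVP.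

Then the reaction energies, same order of levels. At the geometry's own level the calculation yields a reaction energy in electronic energy between the minima at the two ends of the path at B3LYP-D3(BJ)/def2-SVP in the gas phase that comes to -14.3 kcal/mol. The next level has a reaction energy in electronic energy between the minima at the two ends of the path at M06-2X/def2-TZVP//B3LYP-D3(BJ)/def2-SVP in the gas phase that comes to -7.5 kcal/mol. The third returns a reaction energy in electronic energy between the minima at the two ends of the path at ωB97M-V/def2-TZVP//B3LYP-D3(BJ)/def2-SVP in the gas phase that comes to -7.7 kcal/mol.

Now the shifts of the barrier against the geometry's own level. I take them one level at a time. For the second level, in electronic energy in the gas phase, the change from B3LYP-D3(BJ)/def2-SVP to M06-2X/def2-TZVP//B3LYP-D3(BJ)/def2-SVP raises the barrier, counted from the minimum at the reactant end of the path, by 5.1 kcal/mol. For the third, in electronic energy in the gas phase, the change from B3LYP-D3(BJ)/def2-SVP to ωB97M-V/def2-TZVP//B3LYP-D3(BJ)/def2-SVP raises the barrier, counted from the minimum at the reactant end of the path, by 2.1 kcal/mol.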